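The reactant as drawn is `C/[CH:3]=[CH:9]/[CH-:5][N+:1](C1OCCO1)=[CH2:2]`. N1 bears a formal positive charge and a ring with two oxygen atoms, attached through the carbon between those oxygens. N1 is doubly bonded to C2, an unsubstituted methylene end, and singly bonded to C5, which bears a formal negative charge. C5 is attached to C9, and C9 is doubly bonded to C3, which carries a methyl group. The drawn product is `C[C@H:3]1[CH2:2][N:1](C2OCCO2)[CH:5]=[CH:9]1`, a five-membered ring with one nitrogen atom and one carbon-carbon double bond. As drawn, from left to right, this step is a 1,5-electrocyclisation of a C-vinyl azomethine ylide. One bond forms, C2-C3, joining the methylene end to the carbon with the methyl group. In the same step, C5-C9 rises to a double bond, while N1-C2 and C9-C3 each drop to a single bond. The formal charges on N1 and C5 disappear from the drawing.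

For the analysis of the path, bond orders are Wiberg bond orders in the IAO basis and charges are IAO charges, at B3LYP-D3(BJ)/def2-SVP. How far has the new bond come at the saddle point, and how do the bonds of the chain stand there? The optimised saddle point has C2-C3 at 2.50 Å at the transition state, and the closed ring has C2-C3 at 1.55 Å at the product end of the path. C2-C3 has covered 31% of the way to its product bond order at the transition state, with a C2-C3 bond order of 0.43. Along the chain, the saddle point shows an N1-C2 bond order of 1.26, a C5-C9 bond order of 1.50 and a C9-C3 bond order of 1.43. What charge do the two joining carbons carry on the way to this point? The methylene end starts as C2 with a charge of -0.35 e at the reactant end of the path and arrives as C2 with a charge of -0.30 e at the transition state. Its partner starts as C3 with a charge of -0.18 e at the reactant end of the path and arrives as C3 with a charge of -0.16 e at the transition state. Where does this point lie between reactant and product? The transition state is early, and the path has a single stage.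

How high is the climb, and where does the step end? For the energies, the level is ωB97M-V/def2-TZVP//B3LYP-D3(BJ)/def2-SVP in the gas phase, the energies are given in electronic energy and a barrier is counted from the minimum at the reactant end of the path, unless something else is named. The ring closure has a barrier of 8.5 kcal/mol above the minimum at the reactant end of the path, in electronic energy at ωB97M-V/def2-TZVP//B3LYP-D3(BJ)/def2-SVP in the gas phase. The step ends with a -48.9 kcal/mol reaction energy between the minima at the two ends of the path, in electronic energy at ωB97M-V/def2-TZVP//B3LYP-D3(BJ)/def2-SVP in the gas phase.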